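`COc1cccc([C:5]2=[C:2](C)[CH2:9][C:4](=[O:7])[CH2:3]2)c1>>COc1cccc([C:5]([C:2](C)=[CH2:9])=[CH2:3])c1.[C-:4]#[O+:7]`

`CCOC(=O)[C:5]1=[C:2](C)[CH2:9][C:4](=[O:7])[CH2:3]1>>CCOC(=O)[C:5]([C:2](C)=[CH2:9])=[CH2:3].[C-:4]#[O+:7]`

Taken from left to right as drawn, the one reaction is a cheletropic loss of carbon monoxide from a cyclic ketone to a diene and so is the other.

Both reactions start from the same kind of ring, a five-membered cyclic ketone with one carbon-carbon double bond in it, and both give the same small molecule, carbon monoxide. On each left-hand side the ring runs C5, C2, C9, C4, C3 and back to C5. C4 is the carbonyl carbon and carries O7, C9 and C3 are the two methylene carbons beside it, and C2 and C5 share the ring double bond, with a methyl group on C2. Each right-hand side holds two molecules: carbon monoxide, made of C4 and O7, and an open-chain diene with C9 and C3 as its two methylene ends. C9-C4 and C3-C4 break, and the ring is gone. C9-C2 rises to a double bond, C5-C3 rises to a double bond, and C2-C5 drops to a single bond. C4-O7 is a double bond on the left-hand side and a triple bond on the right-hand side.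

The one group that is changed stands on C5: a 3-methoxyphenyl group in the 3-methoxyphenyl member, an ethoxycarbonyl group in the ethoxycarbonyl member. On both sides of both reactions the group is bonded directly to C5, itself an atom whose bonds change. On the left-hand side C3 links C5 to the carbonyl carbon C4. On the right-hand side C5 is an inner carbon of the diene, bonded to C2 and C3.

Either member's reaction energy is a difference between the separate, relaxed molecules of the two sides: right-hand side less left-hand side; the reaction energies compared are electronic ones, for the gas phase; lower means more negative or less positive, and a lower member is named only where the two differ by more than 1.0 kcal/mol; reactants and products keep the structures optimised at B3LYP-D3(BJ)/def2-SVP, at whichever level their energy is computed.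

At B3LYP-D3(BJ)/def2-SVP, 32.8 kcal/mol is computed as the reaction energy of the 3-methoxyphenyl member, 35.9 kcal/mol as that of the ethoxycarbonyl member: a difference of 3.1 kcal/mol, and the 3-methoxyphenyl member lies lower.

At B3LYP-D3(BJ)/def2-TZVP the reaction energy of the 3-methoxyphenyl member is 26.2 kcal/mol and that of the ethoxycarbonyl member 29.7 kcal/mol, so that the 3-methoxyphenyl member lies 3.5 kcal/mol lower.

The difference, the ethoxycarbonyl member's reaction energy less the 3-methoxyphenyl member's, is what a formal exchange would cost or give: the ethoxycarbonyl member's reaction forwards together with the 3-methoxyphenyl member's backwards.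

The shifts from B3LYP-D3(BJ)/def2-SVP to B3LYP-D3(BJ)/def2-TZVP are -6.6 kcal/mol (the 3-methoxyphenyl member) and -6.2 kcal/mol (the ethoxycarbonyl member): the difference goes from +3.1 kcal/mol to +3.5 kcal/mol, a change of 0.4 kcal/mol.

For this class the count runs over 320 pairs, which draw on 264 reactions: a pair's difference changes by a median of 0.3 kcal/mol, against 6.2 kcal/mol for a reaction energy alone, both as sizes; in eight pairs out of ten the change is 0.7 kcal/mol or less; for the 192 pairs that can be ranked at B3LYP-D3(BJ)/def2-SVP, the ranking at B3LYP-D3(BJ)/def2-TZVP is the same in 162, reversed in 1 and too close to call in 29; that count includes this pair.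

If the pair is a new one of this class, the difference at B3LYP-D3(BJ)/def2-SVP serves as the estimate at B3LYP-D3(BJ)/def2-TZVP, to within 0.7 kcal/mol eight times out of ten; of the 192 ranked pairs the ranking survives in 162; for a single reaction energy the median shift is 6.2 kcal/mol, two times the difference's 0.3 kcal/mol or more; the counts compare one setting with the other and give no verdict on either level.

This pair's own difference changes by 0.4 kcal/mol between the two settings, within the rule's 0.7 kcal/mol; the 3-methoxyphenyl member stays the lower member, at B3LYP-D3(BJ)/def2-SVP and at B3LYP-D3(BJ)/def2-TZVP.

How often such an estimate holds was counted on some computed cases of the class; for further cases it may hold less often.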